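What bonds have to be made and broken when these two molecules react, and what does each reacting carbon carry?

Take the step as drawn: `c1coc(/[CH:5]=[CH:7]/[CH:4]=[CH2:8])c1.O=C/[CH:2]=[CH:9]/Cl>>O=C[C@@H:2]1[CH2:8][CH:4]=[CH:7][C@H:5](c2ccco2)[C@H:9]1Cl`.

As drawn, from left to right, this step is a Diels-Alder reaction.

Two bonds have to be made: C8-C2 and C5-C9, both new carbon-carbon single bonds. No bond breaks outright. Three double bonds drop to single bonds instead: C8-C4, C7-C5 and C2-C9. C4-C7 rises to a double bond.

Now look at what sits on those atoms. The diene is `[CH2:8]=[CH:4]/[CH:7]=[CH:5]/c1ccco1`, a chain of four carbons running C8, C4, C7, C5. Its two double bonds, C8-C4 and C7-C5, are joined by the single bond C4-C7. C8 is a bare methylene end, and C4 and C7 each carry one hydrogen. C5 carries one hydrogen and a furan ring, attached through the ring carbon next to the furan oxygen. The double bond C7-C5 is drawn trans.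

The other molecule is `O=C/[CH:2]=[CH:9]/Cl`, with its double bond between C2 and C9. C2 carries one hydrogen and the aldehyde group, and C9 carries one hydrogen and a chlorine atom. These two groups stand trans across C2-C9 as drawn.

The product has one new six-membered carbocycle, closed by C8-C2 and C5-C9, and its one double bond lies at C4-C7. C8 is now a ring methylene, while C2, C5 and C9 are drawn as stereocentres bearing the aldehyde group, the furan ring and the chlorine atom.

At the saddle point the reacting atoms form a ring of six atoms; the transition state is endo, with the diene s-cis.

Barriers from the separated molecules, in electronic energy, in the gas phase, on geometries optimised at B3LYP-D3(BJ)/def2-SVP.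

At M06-2X/def2-TZVP this step's barrier is 17.8 kcal/mol, at ωB97M-V/def2-TZVP 18.1 kcal/mol: a move by +0.3 kcal/mol.

That move has a median of +0.7 kcal/mol in its class (3,831 steps computed alike) and runs from -0.2 kcal/mol to +1.2 kcal/mol in eight of ten: this step lies inside that span.

In eight of ten or more of these steps the class's median, added to the barrier at M06-2X/def2-TZVP, gave the barrier at ωB97M-V/def2-TZVP to within 0.9 kcal/mol: on a next step of the class computed alike allow for that much.

For this step too the sum came within the allowance: 18.5 kcal/mol, 0.4 kcal/mol from its barrier at ωB97M-V/def2-TZVP.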